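Read from the structures, the step `[H]/[N:3]=[C:8](/C)N.[H]/[N:1]=[C:5](\C)O>>C[C:8]1(N)[NH:3][C:5](C)(O)[NH:1]1` has a methyl group on each of its two reacting carbons, with an amino group beside the methyl on C8 and a hydroxyl group beside the methyl on C5, while each of the two reacting nitrogens, N3 and N1, carries one hydrogen. The steps of its class are taken from two public data sets and computed anew: those in which the same pattern of bonds between the same elements forms, breaks and changes in order. One molecule, `[H]/[N:3]=[C:8](/C)N`, is acetamidine: C8 is joined to N3 by a double bond and to the amino nitrogen by a single bond. The other, `[H]/[N:1]=[C:5](\C)O`, is acetimidic acid, the imidic acid tautomer of acetamide: C5 is joined to N1 by a double bond and to the hydroxyl oxygen by a single bond. Each molecule brings one carbon-nitrogen double bond to the step, and the two double bonds join crosswise: N3 of the amidine attaches to C5 of the acid, and N1 of the acid attaches to C8 of the amidine. Two bonds form, C5-N3 and N1-C8. C5-N1 drops to a single bond, and C8-N3 drops to a single bond. No atom leaves and no hydrogen moves, and the amino and hydroxyl groups stay as drawn. At the transition state the reacting atoms form a ring of four atoms. The product, `C[C:8]1(N)[NH:3][C:5](C)(O)[NH:1]1`, is a diazetidine, a saturated four-membered ring in which C5 and C8 are linked through both N1 and N3; each ring nitrogen now bears one hydrogen and two carbons, C8 bears two ring nitrogens, a methyl group and the amino group, and C5 bears two ring nitrogens, a methyl group and the hydroxyl group. The geometries come from B3LYP-D3(BJ)/def2-SVP; the barriers, electronic energies in the gas phase, count from the separated molecules. This step's barrier is 45.6 kcal/mol at B3LYP/def2-SVP and 39.6 kcal/mol at B3LYP-D3(BJ)/def2-SVP: it moves by -6.0 kcal/mol. The class's own record, 31 steps computed alike: a median move of -6.5 kcal/mol, eight of ten from -6.9 kcal/mol to -5.5 kcal/mol: this step lies inside that span. A next step of this class computed alike: its barrier at B3LYP/def2-SVP plus the class's median, give or take 1.0 kcal/mol, is what to expect at B3LYP-D3(BJ)/def2-SVP: it held in eight of ten or more of these steps. For this step too the sum came within the allowance: 39.1 kcal/mol, 0.5 kcal/mol from its barrier at B3LYP-D3(BJ)/def2-SVP; without the median added the miss is 6.0 kcal/mol; this step is one of the 31 steps counted.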